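`C1C[C@H:8]2[N:5]=[N:2][C@@H:3]1[CH:9]=[N:7]2>>C1C[CH:8]=[N:7][CH:9]=[CH:3]1.[N:2]#[N:5]`

`CC(=O)N(C)[C@H]1C[C@H:3]2[CH:9]=[N:7][C@@H:8]1[N:5]=[N:2]2>>CC(=O)N(C)[C@H]1C[CH:3]=[CH:9][N:7]=[CH:8]1.[N:2]#[N:5]`

One class holds both reactions shown: taken from left to right as drawn, either one is a retro-Diels-Alder loss of dinitrogen from the bridged adduct of an azine and an alkene or allene.

The single change between the hydrogen member and the acetyl(methyl)amino member is one group: a ring carbon of the hydrogen member bears a hydrogen atom where the acetyl(methyl)amino member bears an acetyl(methyl)amino group, attached through its amide nitrogen. The left-hand side of each reaction is one bicyclic molecule with bridgeheads C3 and C8, joined by three two-atom bridges: N2 and N5 with a double bond between them, C9 and N7 with a double bond between them, and two saturated carbons. The right-hand side of each reaction is dinitrogen and a six-membered ring that runs through C3, C9, N7, C8 and two further carbons. C3-N2 and N5-C8 are gone. N2-N5 is a triple bond on the right-hand side. C3-C9 rises to a double bond, C8-N7 rises to a double bond, and N7-C9 drops to a single bond. On the left-hand side, the acetyl(methyl)amino group stands on the saturated bridge carbon bonded to C8, next to an atom whose bonds change. On the right-hand side, it stands on the ring carbon bonded to C8, again next to that atom.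

The four numbers rest on the structures optimised at B3LYP-D3(BJ)/def2-SVP; lower means more negative or less positive, and a lower member is named only where the two differ by more than 1.0 kcal/mol; gas phase and electronic energy are common to the four reaction energies; either member's reaction energy is a difference between the separate, relaxed molecules of the two sides: right-hand side less left-hand side. The hydrogen member has a reaction energy of -34.9 kcal/mol at B3LYP/def2-SVP, the acetyl(methyl)amino member one of -36.1 kcal/mol, so that the acetyl(methyl)amino member lies 1.2 kcal/mol lower. The hydrogen member's reaction energy at B3LYP-D3(BJ)/def2-SVP amounts to -30.2 kcal/mol, the acetyl(methyl)amino member's to -31.2 kcal/mol, 1.0 kcal/mol from each other: no lower member is named. Run the acetyl(methyl)amino member's reaction forwards and the hydrogen member's backwards, on paper: the energy of that exchange is the acetyl(methyl)amino member's reaction energy less the hydrogen member's. As the level changes, the hydrogen member's reaction energy shifts by +4.7 kcal/mol, the acetyl(methyl)amino member's by +4.9 kcal/mol; with its sign, the difference is -1.2 kcal/mol before and -1.0 kcal/mol after the change, 0.2 kcal/mol apart. The count for this class covers 416 pairs built from 385 reactions: by size, reaction energies shift by 5.3 kcal/mol in the median and differences change by 0.3 kcal/mol; eight in ten differences change by no more than 0.6 kcal/mol; of 199 pairs with a lower member at B3LYP/def2-SVP, that member is still the lower at B3LYP-D3(BJ)/def2-SVP in 170, the other one in none, and the call is too close in 29; this pair is one of the pairs counted for the class. For one more pair from the class, take the difference as it stands at B3LYP/def2-SVP and use that value at B3LYP-D3(BJ)/def2-SVP: eight pairs out of ten stay within 0.6 kcal/mol; the lower member stays the lower in 170 of 199 pairs that can be ranked; one reaction energy alone shifts by 5.3 kcal/mol in the median, at least double the 0.3 kcal/mol of a difference; what is measured is the change of level, not the error of either level. Held against that rule, this pair's difference changes by 0.2 kcal/mol, within the rule's 0.6 kcal/mol; the ranking that can be given at B3LYP/def2-SVP, with the acetyl(methyl)amino member lower, is too close to call at B3LYP-D3(BJ)/def2-SVP.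

How often such an estimate holds was counted on some computed cases of the class; for further cases it may hold less often.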